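The question: for the step `O=[C:5]1[CH2:9][C@H:4](c2ccc(Br)cc2)[O:3]1>>O=[C:5]=[O:3].Brc1ccc([CH:4]=[CH2:9])cc1`, how far along its path does the saddle point lie, how does that go with the reaction energy, and does this step go with its class?

Two bonds have to break, C9-C5 and C4-O3, and two bonds remain in place and change their order, C9-C4 and O3-C5; every bonded pair among the labelled atoms of the products is already bonded in the reactant. As drawn, from left to right, this step is a loss of carbon dioxide from a beta-lactone ([2+2] cycloreversion to an alkene).

The reactant `O=[C:5]1[CH2:9][C@H:4](c2ccc(Br)cc2)[O:3]1` is a four-membered ring made of C5, C9, C4 and O3, and all four ring bonds are drawn as single bonds. Outside the ring, C5 carries a doubly bonded oxygen, which makes C5 the carbonyl carbon of the lactone. O3 is the ring oxygen and carries nothing beyond its two ring bonds. C9 is a methylene carbon, placed between C5 and C4, with two hydrogens and no other group. C4 carries one hydrogen and a benzene ring, and that benzene ring has a bromine atom para to its attachment at C4. C4 is also the stereocentre of the molecule as drawn.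

The bond C9-C5 joins the methylene carbon to the carbonyl carbon, and the bond C4-O3 joins the aryl-bearing carbon to the ring oxygen. Cutting these two ring bonds divides the molecule into two fragments. One fragment holds C5, O3 and the carbonyl oxygen: here O3-C5 rises to a double bond, and the fragment leaves as carbon dioxide, `O=[C:5]=[O:3]`. The other fragment holds C4, C9 and the aryl group: here C9-C4 rises to a double bond, giving the alkene `Brc1ccc([CH:4]=[CH2:9])cc1`, with C9 as its terminal methylene end and C4 as the alkene carbon attached to the benzene ring. The stereocentre at C4 is gone in this product. The carbon-bromine bond and the benzene ring stand unchanged on both sides of the arrow. The two breaking bonds are opposite edges of the four-membered ring of the reactant.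

How far a bond has come means the share that it has made of its change in Wiberg bond order between the path's two ends; energies are electronic, at B3LYP-D3(BJ)/def2-SVP, in the gas phase, counted from the minimum at the reactant end of the path. This step's barrier is 32.0 kcal/mol and its reaction energy -16.4 kcal/mol. The saddle point in numbers: C9-C5 1.72 Å (bond order 0.64) and C4-O3 2.25 Å (bond order 0.16). At the saddle point the two breaking bonds have come 57% of their way on the mean; its class, 142 steps computed alike, has a median of 59%, with eight of ten from 57% to 60%: this step lies at the lower edge of that span, within a point of its end. Up to a reaction energy of -14.7 kcal/mol, their median, these steps make up the more downhill half, with saddle points at a median of 59%; the other half at 59%: within a point of each other: in this class the two halves do not part; this step is of the more downhill half. Three classes, computed alike and ordered by their median reaction energies, each with that median and, behind it, the median of how far the bonds have come at its saddle points: a diimide reduction of an alkene, 222 steps: -71.4 kcal/mol, 21%; this step's class, 142 steps: -14.7 kcal/mol, 59%; an electrocyclic ring opening of a cyclobutene, 210 steps: -9.5 kcal/mol, 45%. Over the steps of this step's class the bond in C9-C5's place is the further along at the saddle point in 0 of every 100, the one in C4-O3's place in 98; in 2 the two are level or no call can be made; in this step C4-O3 is the further along. On a next step of this step's class allow for 2 points to either side of the class's median: eight of ten or more of its steps lie within that. This step's barrier is better taken from ωB97M-V/def2-TZVP, which on the same geometries gives 39.2 kcal/mol.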